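The beta-lactone `O=[C:6]1[CH2:3][C@@:4](c2ccccc2Cl)(C(F)(F)F)[O:8]1` carries a trifluoromethyl group and an ortho-chlorophenyl group on C4, a stereocentre with the configuration drawn. The chlorine stands on the aromatic carbon next to the one bonded to C4, and the three fluorines stand on the carbon bonded to C4. Also bonded to C4 are the ring oxygen O8 and the methylene carbon C3, which bears two hydrogens. C6, the carbonyl carbon of the lactone, links C3 and O8 and completes the four-membered ring. The reaction as drawn is `O=[C:6]1[CH2:3][C@@:4](c2ccccc2Cl)(C(F)(F)F)[O:8]1>>O=[C:6]=[CH2:3].FC(F)(F)[C:4](c1ccccc1Cl)=[O:8]`. The step drawn here, read from left to right, is a [2+2] cycloreversion of a beta-lactone to a ketene and a carbonyl compound. Two ring bonds break, C3-C4 and O8-C6, and these two bonds share no atom. The other two ring bonds, C3-C6 and C4-O8, are single in the lactone. C3-C6 rises to a double bond in the ketene `O=[C:6]=[CH2:3]`, where C6 is the central carbon and C3 the methylene end. C4-O8 rises to a double bond in the ketone `FC(F)(F)[C:4](c1ccccc1Cl)=[O:8]`, where O8 is the carbonyl oxygen and C4 the carbonyl carbon, bearing the trifluoromethyl and ortho-chlorophenyl groups. C4 has four bonded partners in the lactone and three in the ketone, which has no stereocentre. One molecule stands on the left and two on the right, with C3 and C6 in one product and C4 and O8 in the other. Barriers are told in electronic energy, at B3LYP-D3(BJ)/def2-SVP; barriers are heights above the reactant at its lowest located minimum; every structure stays as optimised in the gas phase; a solvent model changes the energy alone. For this step a barrier of 57.8 kcal/mol in a conductor-like polarizable continuum model of acetonitrile stands beside one of 58.3 kcal/mol in the SMD (solvation model based on density) continuum model of acetonitrile; that makes a shift of +0.5 kcal/mol. Taking the 167 counted steps of the class together, the shift of the barrier has +0.5 kcal/mol as its median and +0.3 kcal/mol to +0.8 kcal/mol as the span of eight in ten; this step, itself counted, lies within that span. Should a further step of the class come up, the class's rule gives that step's barrier in the SMD model of acetonitrile as the one in the conductor-like model of acetonitrile plus 0.5 kcal/mol, the margin being 0.3 kcal/mol (so far does the span reach from its median); the margin is on the shift alone, not on how true either model is; at 0.3 kcal/mol the margin is over half of the median's 0.5 kcal/mol: the rule says which way the barrier shifts rather than how far. Put to this step, the rule gives 57.8 kcal/mol plus 0.5 kcal/mol, or 58.3 kcal/mol: to the tenth the barrier computed in the SMD model of acetonitrile; with nothing added the gap would be 0.5 kcal/mol.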